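On seeing the step `CCC(=O)C[N:9]1CCCC1.[CH3:1][Br:5]>>CCC(=O)C[N+:9]1([CH3:1])CCCC1.[Br-:5]`, the forecaster would think first of a tertiary amine nitrogen attacking a methyl carbon and pushing out bromide. The step drawn here, read from left to right, is a Menshutkin reaction (an amine with an alkyl halide). Partner A is `CCC(=O)C[N:9]1CCCC1`, which bears N9, and partner B is `[CH3:1][Br:5]`, which bears C1 and Br5. Partner A has a saturated five-membered ring. A methylene joins the ring nitrogen to a ketone carbonyl. The bromine of partner B sits on a methyl group. The drawn structures require one new bond, N9-C1, and one broken bond, C1-Br5. The right-hand side holds the cation `CCC(=O)C[N+]1(C)CCCC1` beside the anion `[Br-]`.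

The forecaster reasoned that the ketone would pull on the nitrogen inductively and weaken it as a nucleophile. The forecaster argued that the ring would keep the nitrogen open to attack. The methyl carbon would be the smallest possible electrophile, and bromide should leave well. The forecaster guessed a barrier from the pairing of a tertiary amine with this halide in a polar medium, and it reasoned that the ketone would add to that figure. At the transition state the methyl carbon should stand between the incoming nitrogen and the departing bromide. The forecaster reasoned that the charge-separated products and a modest release of energy would make the transition state central. The forecaster guessed a length for C1-Br5 stretched from its normal value and a length for N9-C1 still beyond that of a formed bond.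

The path has a single stage. The optimised saddle point has an angle N9-C1-Br5 of 178° at the transition state. The optimised structures take the carbon-bromine contact from a C1-Br5 distance of 1.98 Å at the reactant end of the path to a C1-Br5 distance of 2.35 Å at the transition state. The forecast of 2.45 Å for C1-Br5 came out 0.10 Å too long, which counts as a hit. The path ties the nitrogen to the methyl carbon with an N9-C1 distance of 1.51 Å at the product end of the path, and the saddle point has an N9-C1 distance of 2.24 Å at the transition state. The forecast of 2.10 Å for N9-C1 came out 0.14 Å too short, which counts as a hit.

How far have the two bonds come at this structure? By bond order is meant the Wiberg bond order in the IAO basis, by charge the IAO charge, at B3LYP-D3(BJ)/ma-def2-SVP (with p functions on hydrogen). The saddle point carries N9-C1 with a bond order of 0.30 at the transition state and C1-Br5 with a bond order of 0.59. N9-C1 has made 31% of its change in bond order, and C1-Br5 has made 39% of its change in bond order. On average the two forming and breaking bonds stand at 35% of their change in bond order, and the calculation adds a synchronicity of 0.88 at the transition state. The blind forecast that the transition state would be central does not hold: this is an early transition state.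

The three reacting atoms can be read one by one through their charges. The nitrogen has -0.26 e on N9 at the reactant end of the path and -0.15 e on N9 at the transition state. The methyl carbon has -0.39 e on C1 at the reactant end of the path and -0.28 e on C1 at the transition state. The bromine has -0.14 e on Br5 at the reactant end of the path and -0.53 e on Br5 at the transition state.

Energies come last. Unless something else is named, an energy here is an electronic energy at ωB97M-V/def2-TZVP on geometries from B3LYP-D3(BJ)/ma-def2-SVP (with p functions on hydrogen) in a conductor-like polarizable continuum model of acetonitrile, and a barrier is counted from the separated molecules; the geometries were optimised in that medium too. The frontier orbitals offer two pairings, and in the first of them partner A brings the HOMO of partner A at -5.6 eV at B3LYP-D3(BJ)/ma-def2-SVP (with p functions on hydrogen) while partner B brings the LUMO of partner B at -0.6 eV at B3LYP-D3(BJ)/ma-def2-SVP (with p functions on hydrogen). The gap from the HOMO of partner B to the LUMO of partner A at B3LYP-D3(BJ)/ma-def2-SVP (with p functions on hydrogen), 7.0 eV, is larger than the gap from the HOMO of partner A to the LUMO of partner B at B3LYP-D3(BJ)/ma-def2-SVP (with p functions on hydrogen), 5.0 eV. The cost of reshaping the two molecules is the next question. The electronic distortion energy of partner B at B3LYP-D3(BJ)/ma-def2-SVP (with p functions on hydrogen) in a conductor-like polarizable continuum model of acetonitrile, 15.3 kcal/mol, is larger than that of partner A, 3.2 kcal/mol. The 3.2 kcal/mol of electronic energy to distort partner A, the 15.3 kcal/mol of electronic energy to distort partner B and the electronic interaction energy of -11.6 kcal/mol between them add up to the barrier of 6.9 kcal/mol in electronic energy above the separated molecules at B3LYP-D3(BJ)/ma-def2-SVP (with p functions on hydrogen) in a conductor-like polarizable continuum model of acetonitrile. Across the whole step the calculation arrives at a reaction energy in electronic energy between the separate, relaxed molecules of the two sides at ωB97M-V/def2-TZVP//B3LYP-D3(BJ)/ma-def2-SVP (with p functions on hydrogen) in a conductor-like polarizable continuum model of acetonitrile that comes to -22.2 kcal/mol. The climb to the saddle point comes out as a 13.0 kcal/mol barrier in electronic energy above the separated molecules at ωB97M-V/def2-TZVP//B3LYP-D3(BJ)/ma-def2-SVP (with p functions on hydrogen) in a conductor-like polarizable continuum model of acetonitrile. The blind forecast of 21.0 kcal/mol for the barrier in electronic energy above the separated molecules at ωB97M-V/def2-TZVP//B3LYP-D3(BJ)/ma-def2-SVP (with p functions on hydrogen) in a conductor-like polarizable continuum model of acetonitrile came out 8.0 kcal/mol too high.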